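In the diene `N#C[C:9]1=[CH:1][CH:4]=[CH:6]C1` the cyano group sits on C9, one end of the conjugated chain C9, C1, C4, C6. The other end, C6, carries only hydrogen, and a methylene group joins C6 back to C9, closing a five-membered carbocycle. In the aldehyde `FC(F)(F)[CH:2]=[O:7]` the trifluoromethyl group sits on the carbonyl carbon C2, next to O7.

Which bonds must change to reach `N#C[C@:9]12C[C@H:6]([CH:4]=[CH:1]1)[O:7][C@H:2]2C(F)(F)F`? C9-C2 forms and C6-O7 forms. C9-C1 drops to a single bond, C4-C6 drops to a single bond, and C1-C4 rises to a double bond. C2-O7 drops to a single bond. C9 ends up bonded to four carbon atoms, with the cyano group still on it, and C2 keeps its trifluoromethyl group.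

What shape does the saddle point take? In the optimised structure the reacting atoms form a ring of six atoms, and the arrangement is exo. The geometries of the saddle point and of the minima on both sides were found at B3LYP-D3(BJ)/def2-SVP in the gas phase; each other level is a single point on those geometries.

How high is the barrier, and how does the number differ between the levels applied to this saddle point? A convention comes before any energy: barriers are counted from the separated molecules; unless something else is named they are given in electronic energy, in the gas phase, at B3LYP-D3(BJ)/def2-SVP.

As for the height of the step, with the saddle point and the minima on both sides kept as optimised at B3LYP-D3(BJ)/def2-SVP, the barrier in electronic energy above the separated molecules in the gas phase comes to 13.9 kcal/mol at B3LYP-D3(BJ)/def2-SVP, 20.7 kcal/mol at B3LYP/6-31G(d), 21.6 kcal/mol at B3LYP/def2-SVP, 13.7 kcal/mol at M06-2X/6-31G(d) and 11.2 kcal/mol at PBE0-D3(BJ)/def2-SVP.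

What do the same levels say about the reaction energy? The geometry's own level yields a reaction energy in electronic energy between the separate, relaxed molecules of the two sides at B3LYP-D3(BJ)/def2-SVP in the gas phase that comes to -11.1 kcal/mol. The single points then bring a reaction energy in electronic energy between the separate, relaxed molecules of the two sides at B3LYP/6-31G(d)//B3LYP-D3(BJ)/def2-SVP in the gas phase that comes to -4.3 kcal/mol, and beside it a reaction energy in electronic energy between the separate, relaxed molecules of the two sides at B3LYP/def2-SVP//B3LYP-D3(BJ)/def2-SVP in the gas phase that comes to -3.6 kcal/mol. The next single point has a reaction energy in electronic energy between the separate, relaxed molecules of the two sides at M06-2X/6-31G(d)//B3LYP-D3(BJ)/def2-SVP in the gas phase that comes to -19.5 kcal/mol. The remaining one comes out as a reaction energy in electronic energy between the separate, relaxed molecules of the two sides at PBE0-D3(BJ)/def2-SVP//B3LYP-D3(BJ)/def2-SVP in the gas phase that comes to -19.5 kcal/mol.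

How does each barrier stand against that of the geometry's own level? For the opening single point of the series, going from B3LYP-D3(BJ)/def2-SVP to B3LYP/6-31G(d)//B3LYP-D3(BJ)/def2-SVP, in electronic energy in the gas phase, raises the barrier, counted from the separated molecules, by 6.9 kcal/mol. For the next level, going from B3LYP-D3(BJ)/def2-SVP to M06-2X/6-31G(d)//B3LYP-D3(BJ)/def2-SVP, in electronic energy in the gas phase, moves the barrier, counted from the separated molecules, by 0.1 kcal/mol, which counts as about the same. For the remaining one, going from B3LYP-D3(BJ)/def2-SVP to PBE0-D3(BJ)/def2-SVP//B3LYP-D3(BJ)/def2-SVP, in electronic energy in the gas phase, lowers the barrier, counted from the separated molecules, by 2.7 kcal/mol.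

What does the dispersion term itself contribute at the saddle point? In the calculation, at B3LYP-D3(BJ)/def2-SVP, in electronic energy, the D3(BJ) dispersion term lowers the barrier, counted from the separated molecules, by 7.8 kcal/mol.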